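The ring in which the bonds change has six atoms, and it can be traced in the reaction as drawn: `COC(=O)C[N+:3]([B-:6](F)(F)[CH2:8][CH:2]=[CH2:9])=[CH2:7]>>COC(=O)C[N:3]([B:6](F)F)[CH2:7][CH2:9][CH:2]=[CH2:8]`. Starting at C7, it runs through N3 and B6 to C8, on to C2, and ends at C9. In the reactant, N3 carries a positive formal charge and a double bond to C7, B6 carries a negative formal charge and two fluorines, and C8 ties boron to the double bond C2-C9. The ester-bearing arm on N3 stands outside the ring. C9 and C7 have no bond between them, and that gap is where the ring closes. C9-C7 forms and C8-B6 breaks. C2-C8 rises to a double bond, C9-C2 drops to a single bond, and N3-C7 drops to a single bond. The allyl group thus arrives at C7 through its end remote from boron, and boron ends up neutral, with N3 as its neighbour. As drawn, from left to right, this step is a transfer of the allyl group from boron to the imine carbon within the adduct of an allylborane with an imine, over a ring of six, giving an aminoborane. In the optimised saddle point the six ring atoms form a chair.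

What is the barrier of this step? From which zero is it counted, and in which kind of energy? How far does its value move when the level changes on the same geometries, and when the medium changes? Where does the step lead?

The level is ωB97M-V/def2-TZVP//B3LYP-D3(BJ)/def2-SVP in the gas phase, the energies are given in electronic energy and a barrier is counted from the reactant at its lowest located minimum, unless something else is named. On this convention the calculation gives a barrier that comes to 7.1 kcal/mol above the reactant at its lowest located minimum, in electronic energy at ωB97M-V/def2-TZVP//B3LYP-D3(BJ)/def2-SVP in the gas phase.

What do other levels make of the same saddle point? On the geometries optimised at B3LYP-D3(BJ)/def2-SVP, the saddle point's and those of the minima on both sides, the barrier in electronic energy above the reactant at its lowest located minimum in the gas phase comes to 4.4 kcal/mol at B3LYP-D3(BJ)/def2-SVP, 3.5 kcal/mol at B3LYP-D3(BJ)/6-31G(d), 4.5 kcal/mol at M06-2X/6-31G(d), 6.2 kcal/mol at M06-2X/def2-TZVP and 7.1 kcal/mol at ωB97M-V/def2-TZVP. Each value can also be read as a shift from the level at which the geometries were optimised. With a change of basis set alone, going from B3LYP-D3(BJ)/def2-SVP to B3LYP-D3(BJ)/6-31G(d)//B3LYP-D3(BJ)/def2-SVP, in electronic energy in the gas phase, moves the barrier, counted from the reactant at its lowest located minimum, by 0.9 kcal/mol: the two values count as about the same. With functional and basis set both changed, going from B3LYP-D3(BJ)/def2-SVP to M06-2X/6-31G(d)//B3LYP-D3(BJ)/def2-SVP, in electronic energy in the gas phase, moves the barrier, counted from the reactant at its lowest located minimum, by 0.1 kcal/mol: the two values count as about the same. In the third comparison, going from B3LYP-D3(BJ)/def2-SVP to M06-2X/def2-TZVP//B3LYP-D3(BJ)/def2-SVP, in electronic energy in the gas phase, raises the barrier, counted from the reactant at its lowest located minimum, by 1.8 kcal/mol.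

The medium is varied last, at the level of the geometries, with two continuum models for each of two solvents. For the first solvent, at B3LYP-D3(BJ)/def2-SVP, in electronic energy, a conductor-like polarizable continuum model of acetonitrile in place of the gas phase raises the barrier, counted from the reactant at its lowest located minimum, by 1.3 kcal/mol. In the same comparison, at B3LYP-D3(BJ)/def2-SVP, in electronic energy, the SMD (solvation model based on density) continuum model of acetonitrile in place of the gas phase raises the barrier, counted from the reactant at its lowest located minimum, by 1.5 kcal/mol. Turning to the second solvent, at B3LYP-D3(BJ)/def2-SVP, in electronic energy, a conductor-like polarizable continuum model of toluene in place of the gas phase moves the barrier, counted from the reactant at its lowest located minimum, by 0.7 kcal/mol: the two values count as about the same. Next, at B3LYP-D3(BJ)/def2-SVP, in electronic energy, the SMD (solvation model based on density) continuum model of toluene in place of the gas phase moves the barrier, counted from the reactant at its lowest located minimum, by 0.8 kcal/mol: the two values count as about the same.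

Now the end of the path. The step shows a -25.7 kcal/mol reaction energy between the minima at the two ends of the path, in electronic energy at B3LYP-D3(BJ)/def2-SVP in the gas phase. The step has a -27.0 kcal/mol reaction energy between the minima at the two ends of the path, in electronic energy at ωB97M-V/def2-TZVP//B3LYP-D3(BJ)/def2-SVP in the gas phase.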